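`C=[CH:1]O.O=[C:7]=[N:3]O`

Which bonds change when these two small molecules meet, and how do I read this step from its structures?

Start with the ring of four reacting atoms at the saddle point, C1, C7, N3 and H1, and with the reaction as drawn: `C=[CH:1]O.O=[C:7]=[N:3]O>>C=[C:1](O)[C:7](=O)[NH:3]O`. In this step, as in every member of its class, a carbon-carbon bond forms, a hydrogen-nitrogen bond forms, a carbon-hydrogen bond breaks and a carbon-nitrogen double bond becomes a single bond; the members are steps that start from two molecules, all from a public data set and recomputed here. In the steps of one class the same bonds change and the same ones share an atom; the members have at most 10 non-hydrogen atoms.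

Now let us take the molecules one at a time. One of them, `C=[CH:1]O`, is vinyl alcohol. Its two carbons are joined by a double bond: one is a methylene end, and the other is C1, which bears a hydroxyl group and H1. The other molecule, `O=[C:7]=[N:3]O`, is an isocyanate with a hydroxyl group on its nitrogen. Its central atom, C7, has a double bond to N3 and a double bond to a terminal oxygen atom.

With both structures in front of you, read the changes atom by atom. C7-C1 forms, and this bond joins the two molecules through carbon. C1-H1 breaks. N3-H1 forms, which gives H1 a new partner in the other molecule. N3-C7 drops to a single bond.

In the product, `C=[C:1](O)[C:7](=O)[NH:3]O`, C1 bears C7 where H1 stood. C7 is now a carbonyl carbon bonded to C1 and N3, and N3 bears the former H1 beside its hydroxyl group, as the nitrogen of an amide.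

In this class two molecules meet at the saddle point; level, geometries and harmonic frequencies: B3LYP-D3(BJ)/def2-SVP; ideal gases, 298.15 K, 1 atm each; barriers count from the separated molecules. Zero-point energy, thermal enthalpy and entropy all change on the way up; the first two changes, and minus the temperature times the third, make the electronic barrier a free energy of activation. A correction of +9.6 kcal/mol leads from this step's barrier of 43.8 kcal/mol in electronic energy to 53.4 kcal/mol in free energy. The entropy term alone comes to +12.3 kcal/mol: at the saddle point two molecules move as one unit, and free motion has turned into vibration. 75 steps counted for the class: a median correction of +9.0 kcal/mol, four in five between +7.4 kcal/mol and +11.2 kcal/mol; this step's correction lies inside that range. The rule to carry over: electronic barrier plus 9.0 kcal/mol gives the barrier in free energy, within 2.2 kcal/mol for at least four in five counted steps. Tried on this step: 43.8 kcal/mol and 9.0 kcal/mol add up to 52.8 kcal/mol; the calculation gives 53.4 kcal/mol: 0.6 kcal/mol off, inside the margin.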